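A: Here is the step as drawn: `O=[C:4]=[CH:6]/[CH:1]=[CH:5]\[CH:8]=[CH:7]\Oc1ccccc1>>O=[C:4]1[CH:6]=[CH:1][CH:5]=[CH:8][C@H:7]1Oc1ccccc1`. C7 carries the phenoxy group through its oxygen, and C4 is the ketene carbon, double-bonded to oxygen and to C6.

B: And what lies between those two ends?

A: C6, C1, C5 and C8, each bearing one hydrogen. C4-C7 forms. C6-C1 rises to a double bond, and C5-C8 rises to a double bond. C4-C6 drops to a single bond, C1-C5 drops to a single bond, and C8-C7 drops to a single bond. The product has a six-membered ring.

A: The step drawn here, read from left to right, is a six-electron ring closure of a dienylketene to a cyclohexa-2,4-dienone.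

B: So there is one saddle point, but how many barriers? Which kind of energy, which zero, which level?

A: Fix the terms first: unless something else is named, an energy here is an electronic energy at ωB97M-V/def2-TZVP on geometries from B3LYP-D3(BJ)/def2-SVP in the gas phase, and a barrier is counted from the reactant at its lowest located minimum. The calculation gives a barrier in electronic energy above the reactant at its lowest located minimum at ωB97M-V/def2-TZVP//B3LYP-D3(BJ)/def2-SVP in the gas phase that comes to 15.2 kcal/mol.

B: What happens once zero-point energy comes in?

A: Then we have a barrier in electronic energy with zero-point energy above the reactant at its lowest located minimum at ωB97M-V/def2-TZVP//B3LYP-D3(BJ)/def2-SVP in the gas phase that comes to 15.0 kcal/mol.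

B: Enthalpy?

A: The step shows a barrier in enthalpy above the reactant at its lowest located minimum at ωB97M-V/def2-TZVP//B3LYP-D3(BJ)/def2-SVP in the gas phase that comes to 14.2 kcal/mol.

B: And free energy?

A: The harmonic treatment yields a barrier in free energy (harmonic, 1 atm) above the reactant at its lowest located minimum at ωB97M-V/def2-TZVP//B3LYP-D3(BJ)/def2-SVP in the gas phase that comes to 16.5 kcal/mol.

B: What if the low modes are handled another way?

A: Next comes a barrier in free energy (low modes after Grimme, 1 atm) above the reactant at its lowest located minimum at ωB97M-V/def2-TZVP//B3LYP-D3(BJ)/def2-SVP in the gas phase that comes to 16.2 kcal/mol.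

B: What is the standard state in all this?

A: For a dissolved species, the standard state is the reference concentration at which its free energy is quoted. On the molar scale, the step has a barrier in free energy (harmonic, 1 M) above the reactant at its lowest located minimum at ωB97M-V/def2-TZVP//B3LYP-D3(BJ)/def2-SVP in the gas phase that comes to 16.5 kcal/mol. Its counterpart for the low modes is a barrier in free energy (low modes after Grimme, 1 M) above the reactant at its lowest located minimum at ωB97M-V/def2-TZVP//B3LYP-D3(BJ)/def2-SVP in the gas phase that comes to 16.2 kcal/mol.

B: How do the thermal terms look at the level of the geometries?

A: Going from electronic energy to enthalpy at B3LYP-D3(BJ)/def2-SVP in the gas phase lowers the barrier, counted from the reactant at its lowest located minimum, by 1.1 kcal/mol. On the free-energy side, going from electronic energy to free energy (harmonic, 1 atm) at B3LYP-D3(BJ)/def2-SVP in the gas phase raises the barrier, counted from the reactant at its lowest located minimum, by 1.3 kcal/mol.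

B: Now keep the geometries and change the level. What comes out?

A: With the saddle point and the minima on both sides kept as optimised at B3LYP-D3(BJ)/def2-SVP, the barrier in electronic energy above the reactant at its lowest located minimum in the gas phase comes to 12.4 kcal/mol at B3LYP-D3(BJ)/def2-SVP, 14.2 kcal/mol at M06-2X/6-31G(d), 16.5 kcal/mol at M06-2X/def2-TZVP, 11.8 kcal/mol at PBE0-D3(BJ)/def2-SVP and 15.2 kcal/mol at ωB97M-V/def2-TZVP.

B: How does each stand against the level of the geometries?

A: Taking them in turn, set against B3LYP-D3(BJ)/def2-SVP, M06-2X/6-31G(d)//B3LYP-D3(BJ)/def2-SVP raises the barrier, counted from the reactant at its lowest located minimum, by 1.8 kcal/mol, both in electronic energy in the gas phase. With the triple-zeta basis, set against B3LYP-D3(BJ)/def2-SVP, M06-2X/def2-TZVP//B3LYP-D3(BJ)/def2-SVP raises the barrier, counted from the reactant at its lowest located minimum, by 4.0 kcal/mol, both in electronic energy in the gas phase. Then, set against B3LYP-D3(BJ)/def2-SVP, PBE0-D3(BJ)/def2-SVP//B3LYP-D3(BJ)/def2-SVP moves the barrier, counted from the reactant at its lowest located minimum, by 0.6 kcal/mol, which counts as about the same, both in electronic energy in the gas phase.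

B: And a continuum around the molecule?

A: Four settings remain. First, going from the gas phase to a conductor-like polarizable continuum model of acetonitrile at B3LYP-D3(BJ)/def2-SVP, in electronic energy, moves the barrier, counted from the reactant at its lowest located minimum, by 0.0 kcal/mol, which counts as about the same. Then, going from the gas phase to the SMD (solvation model based on density) continuum model of acetonitrile at B3LYP-D3(BJ)/def2-SVP, in electronic energy, moves the barrier, counted from the reactant at its lowest located minimum, by 0.3 kcal/mol, which counts as about the same. Next, going from the gas phase to a conductor-like polarizable continuum model of toluene at B3LYP-D3(BJ)/def2-SVP, in electronic energy, moves the barrier, counted from the reactant at its lowest located minimum, by 0.1 kcal/mol, which counts as about the same. Finally, going from the gas phase to the SMD (solvation model based on density) continuum model of toluene at B3LYP-D3(BJ)/def2-SVP, in electronic energy, moves the barrier, counted from the reactant at its lowest located minimum, by 0.4 kcal/mol, which counts as about the same.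

B: Where does the step lead?

A: The step shows a reaction energy in electronic energy between the minima at the two ends of the path at B3LYP-D3(BJ)/def2-SVP in the gas phase that comes to -19.6 kcal/mol. It also shows a reaction energy in electronic energy between the minima at the two ends of the path at ωB97M-V/def2-TZVP//B3LYP-D3(BJ)/def2-SVP in the gas phase that comes to -21.1 kcal/mol.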